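The question is how high the barrier of the step `C[Si](C)(C)[c:9]1o[cH:8][cH:4][cH:6]1.FC(F)[CH:5]=[O:2]>>C[Si](C)(C)[C@@:9]12O[C@@H:8]([CH:4]=[CH:6]1)[O:2][C@@H:5]2C(F)F` stands, and what numbers the same saddle point takes at other levels of theory.

In the furan `C[Si](C)(C)[c:9]1o[cH:8][cH:4][cH:6]1` a trimethylsilyl group sits on C9, which is bonded to the ring oxygen, while C8, bonded to the same oxygen, carries a hydrogen. In the aldehyde `FC(F)[CH:5]=[O:2]` a difluoromethyl group sits on the carbonyl carbon C5, and O2 is the carbonyl oxygen. Two bonds form, C9-C5 and C8-O2. C5-O2 drops to a single bond. C9-C6 drops to a single bond, C4-C8 drops to a single bond and C6-C4 rises to a double bond. In the product the former ring oxygen bridges C9 and C8.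

The step drawn here, read from left to right, is a hetero-Diels-Alder reaction of a diene with a heterodienophile.

At the transition state the reacting atoms form a ring of six atoms, and the path is the exo one.

From the structures alone one would expect two opposing influences on the energy. The forecaster reasoned that giving up the stabilization of the furan ring would cost a good deal. The forecaster argued that the withdrawing difluoromethyl group should make the aldehyde a considerably better partner than a plain one, and that the fluorines should bring the barrier down. The product was expected to trade a strong carbon-oxygen pi bond and the stabilization of the ring for two new single bonds. The forecaster concluded that the step should still release energy, and that it should release less than with an all-carbon dienophile.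

For the energies that now enter, the level is ωB97M-V/def2-TZVP//B3LYP-D3(BJ)/def2-SVP in the gas phase, the energies are given in electronic energy and a barrier is counted from the separated molecules, unless something else is named. The calculation arrives at a barrier of 19.5 kcal/mol above the separated molecules, in electronic energy at ωB97M-V/def2-TZVP//B3LYP-D3(BJ)/def2-SVP in the gas phase. As for the height of this climb, the blind forecast of 21.0 kcal/mol for the barrier in electronic energy above the separated molecules at ωB97M-V/def2-TZVP//B3LYP-D3(BJ)/def2-SVP in the gas phase came out 1.5 kcal/mol too high, which counts as a hit.

The same geometries can be carried to other levels of theory. With the saddle point and the minima on both sides kept as optimised at B3LYP-D3(BJ)/def2-SVP, the barrier in electronic energy above the separated molecules in the gas phase comes to 16.5 kcal/mol at B3LYP-D3(BJ)/def2-SVP, 12.9 kcal/mol at PBE0-D3(BJ)/def2-SVP, 17.6 kcal/mol at PBE0-D3(BJ)/def2-TZVP, 23.4 kcal/mol at ωB97X-D/def2-TZVP and 19.5 kcal/mol at ωB97M-V/def2-TZVP. Each shift is then taken against the level of the geometries themselves. Taken one at a time, from B3LYP-D3(BJ)/def2-SVP to PBE0-D3(BJ)/def2-SVP//B3LYP-D3(BJ)/def2-SVP the barrier, counted from the separated molecules, falls by 3.6 kcal/mol; both barriers are in electronic energy in the gas phase. Next, from B3LYP-D3(BJ)/def2-SVP to PBE0-D3(BJ)/def2-TZVP//B3LYP-D3(BJ)/def2-SVP the barrier, counted from the separated molecules, rises by 1.1 kcal/mol; both barriers are in electronic energy in the gas phase. For the third comparison, from B3LYP-D3(BJ)/def2-SVP to ωB97X-D/def2-TZVP//B3LYP-D3(BJ)/def2-SVP the barrier, counted from the separated molecules, rises by 6.9 kcal/mol; both barriers are in electronic energy in the gas phase.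

What remains is where the step leads. The step ends with a -2.4 kcal/mol reaction energy between the separate, relaxed molecules of the two sides, in electronic energy at ωB97M-V/def2-TZVP//B3LYP-D3(BJ)/def2-SVP in the gas phase. The blind forecast of -7.0 kcal/mol for the reaction energy in electronic energy between the separate, relaxed molecules of the two sides at ωB97M-V/def2-TZVP//B3LYP-D3(BJ)/def2-SVP in the gas phase came out 4.6 kcal/mol too low. The path has a 1.9 kcal/mol reaction energy between the minima at the two ends of the path, in electronic energy at ωB97M-V/def2-TZVP//B3LYP-D3(BJ)/def2-SVP in the gas phase. It also has a 7.9 kcal/mol reaction energy between the minima at the two ends of the path, in electronic energy at B3LYP-D3(BJ)/def2-SVP in the gas phase.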